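What happens when this ketene meets acetylene, and how does the ring get made?

Good question; let us begin with the drawing itself: `C[C:1](=[O:4])[C:3](C1OCCO1)=[C:6]=[O:8].[CH:2]#[CH:7]>>C[c:1]1[o:4][cH:2][cH:7][c:6](=[O:8])[c:3]1C1OCCO1`. In the ketene, C1 carries a methyl group and the carbonyl oxygen O4. Next to it sits C3, which carries the dioxolanyl group and is joined to the ketene carbon C6. C6 in turn carries O8. On the other side stand C2 and C7, the two carbons of acetylene, each with one hydrogen and nothing else. As drawn, from left to right, this step is a [4+2] cycloaddition of an alpha-oxoketene with an alkyne to a 4H-pyran-4-one. Two bonds form: O4-C2 and C6-C7. The product `C[c:1]1[o:4][cH:2][cH:7][c:6](=[O:8])[c:3]1C1OCCO1` holds a six-membered ring. That ring runs through O4, C2, C7, C6, C3 and C1.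

What might one foresee from the structures alone? The forecaster reasoned that C6 would be the electrophilic centre. It expected C7 to attack C6 and O4 to swing in for C2 only later. The forecaster concluded that C6-C7 would form ahead of O4-C2. The forecaster reasoned that both bonds would still form in one stage, with a single transition state and one continuous descent. The forecaster reasoned that a strongly exothermic step should pull the transition state toward the reactants, but that distorting the linear alkyne and building C6-C7 should keep it near the middle. The forecaster judged that it would be central. The forecaster reasoned that acetylene would be a poor partner, and it expected the barrier to reflect that.

Before we walk the path, a word on the terms: the level is B3LYP-D3(BJ)/def2-SVP in the gas phase and the energies are given in electronic energy, unless something else is named; a barrier is counted from the complex of the two partners. Bond orders are Wiberg bond orders in the IAO basis.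

Keep your eye on O4-C2 and C6-C7: at 3% of the stretch of the path in which the bonds change the electronic energy at B3LYP-D3(BJ)/def2-SVP in the gas phase is 14.5 kcal/mol above the complex of the two partners, with O4-C2 at 2.39 Å (bond order 0.05), C6-C7 at 2.44 Å (0.08).

Where does the transition state lie? The transition state comes at 32% of the stretch of the path in which the bonds change. The blind forecast that the transition state would be central does not hold: the two forming bonds have made 24% of their change in bond order at the transition state, on average: by that measure (under 40% early, over 60% late) it is early; where it lies on the way, in per cent of the stretch, is another measure.

How high is that saddle point? The calculation returns a 27.4 kcal/mol barrier in electronic energy above the complex of the two partners at ωB97M-V/def2-TZVP//B3LYP-D3(BJ)/def2-SVP in the gas phase. Beside it stands a 21.3 kcal/mol barrier in electronic energy above the complex of the two partners at B3LYP-D3(BJ)/def2-SVP in the gas phase. For the height, the blind forecast of 27.0 kcal/mol for the barrier in electronic energy above the complex of the two partners at B3LYP-D3(BJ)/def2-SVP in the gas phase lies 5.7 kcal/mol over the calculated value.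

And do the two forming bonds change together or one after the other? The blind forecast that C6-C7 would change before O4-C2 along the path has the numbers leaning in its favour: the bond orders put C6-C7 ahead, though not by enough on every measure for a firm call. On the shape of the path, the forecast that the path would run in one stage holds: the path runs in one stage.

Return now to O4-C2 and C6-C7: at 76% of the stretch of the path in which the bonds change the electronic energy at B3LYP-D3(BJ)/def2-SVP in the gas phase is 16.9 kcal/mol below the complex of the two partners, with O4-C2 at 1.72 Å (bond order 0.82), C6-C7 at 1.60 Å (0.92). At 76% of that stretch the path is not yet at its end: the energy there lies 41.3 kcal/mol above the minimum at the product end of the path. Over the whole step the calculation finds a reaction energy of -58.2 kcal/mol in electronic energy between the minima at the two ends of the path at B3LYP-D3(BJ)/def2-SVP in the gas phase.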